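`c1csc([C:8]#[N+:4][O-:9])c1.C/[CH:1]=[CH:7]/CC#N`

The ring to keep in view has five atoms, C8, N4, O9, C7 and C1, and they come from the reaction `c1csc([C:8]#[N+:4][O-:9])c1.C/[CH:1]=[CH:7]/CC#N>>C[C@@H:1]1[C:8](c2cccs2)=[N:4][O:9][C@H:7]1CC#N`.

The step drawn here, read from left to right, is a 1,3-dipolar cycloaddition of a nitrile oxide to an alkene.

Partner A is `[O-:9][N+:4]#[C:8]c1cccs1`, which bears N4, C8 and O9, and partner B is `C/[CH:1]=[CH:7]/CC#N`, which bears C1 and C7. Reading the drawing: the thienyl group sits on C8, the methyl group on C1 and the cyanomethyl group on C7. O9 carries the formal negative charge and N4 the formal positive one. Two bonds form, C8-C1 and O9-C7, and these close the ring. C1-C7 drops to a single bond. C8-N4 is drawn triple on the left and double on the right, while O9-N4 is drawn single on both sides.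

Open questions for the saddle point: how long are the new bonds there, how far has each come, and what has happened to the old ones? The optimised structure has lengths of 2.16 Å for C8-C1 and 2.26 Å for O9-C7 at the transition state. In the product the same bonds stand with C8-C1 at 1.52 Å at the product end of the path and O9-C7 at 1.44 Å. For the progress, note the convention: charges are IAO charges and bond orders are Wiberg bond orders in the IAO basis, at B3LYP-D3(BJ)/def2-SVP. Here C8-C1 has made 33% of its change in bond order at the transition state, and O9-C7 has made 26% of its change in bond order. Then the bonds already present in the partners: the saddle point has C8-N4 with a bond order of 2.02, C1-C7 with a bond order of 1.58 and O9-N4 with a bond order of 1.38. Where does that place it on the path? The transition state is early, and the path runs in one stage.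

Which way does charge move between the partners? In the calculation, partner B has given up 0.05 e of charge at the transition state, and partner A has taken up 0.05 e of charge at the transition state. Atom by atom, C7 carries a charge of -0.15 e on C7 at the reactant end of the path and then a charge of -0.09 e on C7 at the transition state.

Now the energies: the setting, unless another is named: free energy (harmonic, 1 atm), ωB97M-V/def2-TZVP//B3LYP-D3(BJ)/def2-SVP, the gas phase, with a barrier measured from the separated molecules. How high is the climb? The computed answer is a barrier of 25.4 kcal/mol in free energy (harmonic, 1 atm) above the separated molecules at ωB97M-V/def2-TZVP//B3LYP-D3(BJ)/def2-SVP in the gas phase.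

What does it cost, in electronic energy, to bend each partner into shape, and what comes back from their contact? Here the 22.4 kcal/mol of electronic energy to distort partner A, the 6.5 kcal/mol of electronic energy to distort partner B and the electronic interaction energy of -21.9 kcal/mol between them add up to the barrier of 7.0 kcal/mol in electronic energy above the separated molecules at B3LYP-D3(BJ)/def2-SVP in the gas phase.

Where does the step end? Its end point comes with a -34.3 kcal/mol reaction energy in free energy (harmonic, 1 atm) between the separate, relaxed molecules of the two sides at ωB97M-V/def2-TZVP//B3LYP-D3(BJ)/def2-SVP in the gas phase.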